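`Br[C:9]#[N+:3][O-:6].CS[CH:7]=[CH2:2]>>CS[C@H:7]1[C:9](Br)=[N:3][O:6][CH2:2]1`

`Br[C:9]#[N+:3][O-:6].COC[CH:7]=[CH2:2]>>COC[C@H:7]1[C:9](Br)=[N:3][O:6][CH2:2]1`

As drawn, from left to right, either reaction is a 1,3-dipolar cycloaddition of a nitrile oxide to an alkene.

The one thing that changes is the group on C7: the methylthio member has a methylthio group there, with its sulfur bonded straight to C7, and the methoxymethyl member has a methoxymethyl group, joined to C7 through its methylene carbon. Everything else is shared. The nitrile oxide has bromine on C9, then N3 with the positive charge, then O6 with the negative charge. The alkene is the C7-C2 double bond, with C2 as a bare methylene end. In both members two bonds form, C9-C7 and O6-C2, and no bond breaks. C7-C2 drops to a single bond, and C9-N3 goes from triple to double. The changed group sits on C7, an atom that gains a bond. Each product is a five-membered ring of O6, N3, C9, C7 and C2, with bromine on C9.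

Which barrier is the lower is said only for gaps over 1.0 kcal/mol; either member's barrier starts from the separated molecules; the kind of energy and the medium stay the same throughout: electronic energy, in the gas phase; no structure is optimised anew for either level: the geometries are those of B3LYP-D3(BJ)/def2-SVP.

The methylthio member comes to a barrier of 16.4 kcal/mol at M06-2X/def2-TZVP, the methoxymethyl member to one of 13.9 kcal/mol: the two lie 2.5 kcal/mol apart, and the methoxymethyl member has the lower barrier.

The methylthio member's barrier stands at 13.2 kcal/mol and the methoxymethyl member's at 10.7 kcal/mol at ωB97M-V/def2-TZVP; the methoxymethyl member's is the lower by 2.5 kcal/mol.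

From M06-2X/def2-TZVP to ωB97M-V/def2-TZVP the methylthio member's barrier moves by -3.2 kcal/mol and the methoxymethyl member's by -3.2 kcal/mol: taken as the methoxymethyl member's barrier less the methylthio member's, the gap is -2.5 kcal/mol before the change and after, no move to the tenth.

Among 865 counted pairs that 961 reactions of the class form, the same change of level moves a barrier by 3.1 kcal/mol in the median and a pair's gap by 0.2 kcal/mol, sizes without sign; eight of ten gaps move by 0.6 kcal/mol or less; counted over the 479 pairs whose gap is called at M06-2X/def2-TZVP: the same order at ωB97M-V/def2-TZVP in 462, the other order in none, too close to call in 17; the count holds this pair too.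

For a further pair of this class, carry the gap over from M06-2X/def2-TZVP to ωB97M-V/def2-TZVP unchanged and allow 0.6 kcal/mol, which covers eight cases of ten; a single barrier is another matter: its median move, 3.1 kcal/mol, is at least twice the gap's, 0.2 kcal/mol; the 0.6 kcal/mol comes from the spread of the gaps' moves and holds nothing of the error of either level.

This pair's own move of the gap, 0.0 kcal/mol, lies within the 0.6 kcal/mol of eight in ten; the methoxymethyl member has the lower barrier at M06-2X/def2-TZVP and at ωB97M-V/def2-TZVP alike: the order holds.

How often such an estimate holds was counted on some computed cases of the class; for further cases it may hold less often.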